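Note to self, start with the drawing: `O=C(C(F)(F)F)[C:6]1([N+:4](=[O:5])[O-:8])CCC[CH2:1]1>>O=C(C(F)(F)F)[C:6]1=[CH:1]CCC1.[N:4](=[O:5])[OH:8]`. The reactant `O=C(C(F)(F)F)[C:6]1([N+:4](=[O:5])[O-:8])CCC[CH2:1]1` is a ring of five carbons. C6, a ring carbon with no hydrogen on it, carries two groups: the nitro group, bonded through N4, and a carbonyl group that also bears a trifluoromethyl group. Next to it in the ring stands C1, a methylene carbon, and H1 is one of its two hydrogens. N4 bears O5, drawn double, and O8, drawn single with the minus charge; N4 itself has the plus charge. The step drawn here, read from left to right, is a five-centre loss of nitrous acid from a nitroalkane. Two bonds break: C6-N4, which takes the whole nitrogen group off the ring, and H1-C1, on the neighbouring ring carbon. One bond forms: H1-O8, between that hydrogen and the singly bonded, negatively charged oxygen of the same group. C1-C6 rises to a double bond. New in `O=C([C:6]1=[CH:1]CCC1)C(F)(F)F` is this ring alkene, with the carbonyl group as the one substituent on C6 and a single hydrogen on C1. New in `O=NO` is a neutral molecule with its hydrogen on oxygen. Both barriers start from the reactant at its lowest located minimum; B3LYP-D3(BJ)/def2-SVP is the level of geometries, harmonic frequencies and energies alike; the gas is ideal, 1 atm, 298.15 K; in this class one molecule passes through the saddle point. Zero-point energy, thermal enthalpy and entropy all change on the way up; the first two changes, and minus the temperature times the third, make the electronic barrier a free energy of activation. The electronic barrier of this step, 38.7 kcal/mol, becomes 33.7 kcal/mol in free energy: the correction amounts to -5.0 kcal/mol. By itself the entropy term is -0.3 kcal/mol: on one molecule's way to the saddle point, translation and nearly all rotation stay as they were. 94 of this class's steps give a median correction of -5.3 kcal/mol; their middle four fifths span -6.4 kcal/mol to -4.5 kcal/mol; the step told here lies inside that range. For a further step of the class: its electronic barrier less 5.3 kcal/mol, margin 1.1 kcal/mol: enough in at least four of five counted steps. For this step the median correction gives 33.4 kcal/mol, the computed barrier 33.7 kcal/mol: a gap of 0.3 kcal/mol, inside the margin.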